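`C=[C:3]=[O:4].CC(C)[C:8](C)=[C:7]=O`

Two bonds have to be made: C8-C3 forms, joining the substituted end of one molecule to the central carbon of the other, and C7-O4 forms, joining the central carbon of the first molecule to the oxygen of the second. At the same atoms, C8-C7 drops to a single bond and C3-O4 drops to a single bond. Every atom keeps the neighbours it had in the starting molecules, and no hydrogen moves. The partner that supplies C3 and O4 is ketene itself, `C=C=O`, labelled `C=[C:3]=[O:4]`. Its methylene end is double-bonded to C3, which carries no other group and is double-bonded in turn to O4. The other partner, `CC(=C=O)C(C)C`, labelled `CC(C)[C:8](C)=[C:7]=O`, is a ketene with two groups on its substituted end: C8 bears a methyl group and an isopropyl group, and it is double-bonded to C7. C7 also holds a second oxygen, which has no label. The whole change is `C=[C:3]=[O:4].CC(C)[C:8](C)=[C:7]=O>>C=[C:3]1[O:4][C:7](=O)[C@@:8]1(C)C(C)C`. The product is `C=C1OC(=O)[C@@]1(C)C(C)C`, labelled `C=[C:3]1[O:4][C:7](=O)[C@@:8]1(C)C(C)C`. It contains a four-membered ring of three carbons and one oxygen. Going round that ring, the atoms are C3, O4, C7 and C8. The methylene end stays outside the ring as a double bond on C3. The unlabelled oxygen stays on C7 as a carbonyl group, and with O4 this makes an ester group within the ring. The methyl and isopropyl groups both remain on C8, which now has four different carbon neighbours and is a stereocentre, drawn with one configuration.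

A card of this reaction's class is counted over 44 reactions that we have computed ourselves, each with a path that joins its two ends; each is, as drawn, a [2+2] cycloaddition of two ketenes to a 4-alkylidene beta-lactone (the diketene type); all of them pair ketene or a monosubstituted ketene with a disubstituted ketene, and have 8 to 10 non-hydrogen atoms in all. At ωB97M-V/def2-TZVP//B3LYP-D3(BJ)/def2-SVP in the gas phase, all energies are electronic; a barrier counts from the separated molecules. From 9.5 kcal/mol to 20.2 kcal/mol run the middle eight tenths of the card's barriers; the median of all is 15.7 kcal/mol. The card's test on itself: each member is left out in turn and given the median of the others; the mean absolute error is 3.5 kcal/mol, and 43% of the estimates lie within two kcal/mol. For this reaction the estimate, the median of the other members, is 15.5 kcal/mol. Its calculated barrier is 18.5 kcal/mol. Among the card's barriers this one lies inside the span that holds eight of ten. The estimate missed by 3.0 kcal/mol, too low; that is about as large as the card's mean error of 3.5 kcal/mol. At the saddle point, for C8-C3 eight of ten of the card's reactions have 1.63 Å to 2.05 Å, the card estimates 1.92 Å, and the calculation gives 1.75 Å; for C7-O4 eight of ten of the card's reactions have 2.18 Å to 2.51 Å, the card estimates 2.42 Å, and the calculation gives 2.36 Å. As judged by how far its bonds have changed, the saddle point is early.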